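Notes to self, reading `COC[C:2]([N-:8][N+:9]#[C:6]C)=[O:7]>>COC[c:2]1[n:8][n:9][c:6](C)[o:7]1` as drawn: a methyl group sits on C6, and a methoxymethyl group sits on C2, the carbonyl carbon. C2 holds O7 by a double bond and N8 by a single bond. The reactant is an open chain of five atoms, O7, C2, N8, N9 and C6, with two formal charges side by side: N8 carries the minus, and N9 carries the plus. N9 is joined to C6 by a triple bond, and N8 is joined to N9 by a single bond. The new bond C6-O7 forms between the two ends of this chain and closes a five-membered ring. In the same step, C2-O7 drops to a single bond, N8-C2 rises to a double bond, and C6-N9 goes from triple to double. The product is a neutral molecule with both formal charges gone, and O7 now stands in the ring between C2 and C6.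

This reaction's class has a card (a summary in numbers, counted over reactions of one class), which rests on 30 reactions of our own computing; each is, as drawn, a ring closure of an N-acyl nitrile imine to a 1,3,4-oxadiazole; these reactions all start from a nitrile imine whose nitrile carbon bears a carbon group and whose end nitrogen bears an acyl group, an alkoxycarbonyl group or a carbonyl group with a group bound through sulfur. At ωB97M-V/def2-TZVP//B3LYP-D3(BJ)/def2-SVP in the gas phase, all energies are electronic; a barrier counts from the minimum at the reactant end of the path. The card's median barrier is 4.9 kcal/mol, and eight of ten of its barriers lie between 4.3 kcal/mol and 5.7 kcal/mol. As an estimate for a member left out, the median of the others has a mean absolute error of 0.6 kcal/mol; for 93% of the members it lies within two kcal/mol. The card's estimate for this reaction, made without it, comes to 4.9 kcal/mol. For this reaction the calculation gives a barrier of 5.1 kcal/mol. This reaction's barrier falls inside the span of eight of ten of the card's barriers. The estimate is 0.2 kcal/mol too low; this miss is smaller than the card's mean error, 0.6 kcal/mol. At the saddle point, C6-O7: between 2.26 Å and 2.33 Å in eight of ten of the card's reactions, 2.32 Å by the card's estimate, 2.30 Å in the calculation.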